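How high is the barrier for this step, and how long are the two changing bonds at its transition state: `n1c2c(c(n[c:4]1[Cl:2])/C=C1\OCc3ccccc13)ncn2Cc1ccc(OC)cc1.n1[n-:9]ccc1>>[n:9]1(-[c:4]2nc(/C=C3\OCc4c3cccc4)c3c(n(cn3)Cc3ccc(OC)cc3)n2)cccn1.[Cl-:2]`?

On seeing the structures, the forecaster reasoned that the two ring nitrogens beside C4 could take up the incoming negative charge. It thought this made C4 the most electrophilic position in that ring. Let us now read the drawing slowly. C4 bears the chlorine, and N9 is the charged nitrogen of the pyrazolide. C4-N9 forms and C4-Cl2 breaks. What happens here is an attack of an anionic nucleophile on an aromatic carbon that carries a halogen.

Now for the height of the barrier. The forecaster expected chloride to be a good leaving group. It judged the delocalised pyrazolide to be only a moderate nucleophile. It thought the imidazole ring, the methoxybenzyl group and the vinyl substituent would all donate density into the pi system, but it was mistaken about the methoxybenzyl group, whose ring is cut off from that system by a saturated carbon. The forecaster concluded that these factors would limit how low the barrier could be.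

The two bonds came next in its reasoning. The forecaster reasoned that the nitrogen's addition should be well advanced at the saddle point because C4 would have to rehybridise before chloride could leave. It expected C4-N9 to remain longer than a normal single bond. It also expected C4-Cl2 to be stretched beyond its length in the reactant, since the anion was not thought to push very strongly.

With those thoughts set down, we can turn to the calculation. Both geometries and energies rest on the neural network potential OrbMol v2. The zero is the partners' complex, with gas-phase electronic energy.

The step faces a 22.0 kcal/mol barrier. The blind forecast of 11.0 kcal/mol for the barrier came out 11.0 kcal/mol too low. Across the whole step there is a -31.8 kcal/mol reaction energy, between the two end minima, where the products lie together as one complex. Only one starting arrangement and conformer of the partners was followed.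

Now the geometry, and one convention for what comes next: bond orders (Wiberg) and charges were taken from GFN2-xTB. Take the forming bond. The saddle point has C4-N9 of length 2.01 Å at the saddle. The forecast of 1.85 Å for C4-N9 came out 0.16 Å too short. The saddle point also carries a C4-N9 bond order of 0.38, beside a C4-N9 length of 1.43 Å at the path's product end.

Turn now to the bond to chlorine. The reactant shows a C4-Cl2 separation of 1.75 Å at the reactant end. The saddle point carries a C4-Cl2 bond order of 0.91 at the saddle, beside C4-Cl2 measuring 1.78 Å at the saddle point. The forecast of 2.05 Å for C4-Cl2 lay 0.27 Å too long. The potential was built to copy ωB97M-V in def2-TZVPD. The energy of the saddle point was lowered by three tenths of a kcal/mol, to agree with DFT on like steps.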